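The reaction as drawn, `COC[N:1]=[N+:2]=[N-:3].c1coc([C:6]#[CH:7])c1>>COC[n:1]1[n:2][n:3][cH:7][c:6]1-c1ccco1`, carries a methoxymethyl group on the azide nitrogen N1 and a furyl group on the alkyne carbon C6, while the alkyne's other carbon C7 bears a hydrogen. Two bonds form: N1-C6 and N3-C7. The alkyne `C#Cc1ccco1` is common to both members, and the change lies in the azide. The methoxymethyl member uses `COC[N:1]=[N+:2]=[N-:3]` and the vinyl member uses `C=C[N:1]=[N+:2]=[N-:3]`. In each, the varied group stands directly on N1. N1 is an atom that gains a bond. In the methoxymethyl group a saturated carbon is attached to N1 and carries the ether oxygen. In the vinyl group a carbon-carbon double bond is attached to N1 itself.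

The forecaster reasoned that the methoxymethyl group would leave the azide close to a plain alkyl azide. It reasoned that the vinyl group would conjugate with the azide pi system and leave N1 less available for bonding to C6. The forecaster expected part of that conjugation to be lost on the way to the transition state, and it expected the vinyl azide to sit in a deeper well as a result. The forecaster concluded that the methoxymethyl member would have the lower barrier, and it guessed the size of the gap.

The setting, unless another is named: electronic energy, ωB97M-V/def2-TZVP//B3LYP-D3(BJ)/def2-SVP, the gas phase, with a barrier measured from the separated molecules. On direction, the blind forecast that the methoxymethyl member would have the lower barrier holds: the barrier in electronic energy above the separated molecules at ωB97M-V/def2-TZVP//B3LYP-D3(BJ)/def2-SVP in the gas phase for the vinyl member, 19.6 kcal/mol, is higher than that for the methoxymethyl member, 17.6 kcal/mol. The blind forecast of 2.0 kcal/mol for the gap by which the methoxymethyl member would lie below the other, both barriers taken in electronic energy above the separated molecules at ωB97M-V/def2-TZVP//B3LYP-D3(BJ)/def2-SVP in the gas phase, came out exactly right, which counts as a hit. In the calculation, the barrier in electronic energy above the separated molecules at ωB97M-V/def2-TZVP//B3LYP-D3(BJ)/def2-SVP in the gas phase of the methoxymethyl member lies 2.0 kcal/mol below that of the vinyl member.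

Each transition state can now be taken bond by bond. By bond order is meant the Wiberg bond order in the IAO basis, by charge the IAO charge, at B3LYP-D3(BJ)/def2-SVP. The varied group stands on N1. The bond to ask about next is N1-C6, set beside N3-C7 in each member. N1-C6 at the transition state of the vinyl member, 2.26 Å, is longer than N3-C7, 2.09 Å, and N1-C6 at the transition state of the methoxymethyl member, 2.23 Å, is longer than N3-C7, 2.12 Å. Across the pair, the two members are about the same in the N3-C7 distance, the charge on N3 and the charge on C7, all at the transition state. On N1 itself, the charge on N1 at the transition state of the vinyl member, -0.17 e, is more positive than that at the transition state of the methoxymethyl member, -0.22 e. The internal alkyne carbon shows -0.02 e on C6 at the transition state of the vinyl member, beside -0.04 e on C6 at the transition state of the methoxymethyl member.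

How evenly do the two new bonds develop? At the transition state of the vinyl member, N3-C7 and N1-C6 are about equally far along, and N3-C7 and N1-C6 are about equally far along at the transition state of the methoxymethyl member. The transition state is early in both members.

There remains the end of the step, where the ring stands complete. Here the reaction energy in electronic energy between the separate, relaxed molecules of the two sides at ωB97M-V/def2-TZVP//B3LYP-D3(BJ)/def2-SVP in the gas phase for the vinyl member, -71.1 kcal/mol, is higher than that for the methoxymethyl member, -76.2 kcal/mol. One further pair of barriers remains to set beside the first: the barrier in electronic energy above the separated molecules at B3LYP-D3(BJ)/def2-SVP in the gas phase for the methoxymethyl member, 11.6 kcal/mol, is lower than that for the vinyl member, 12.8 kcal/mol.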